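`CC(C)(c1cccc(Cl)c1)[C:8]#[CH:2].C[B:6](Cl)[Cl:7]`

Let's start with what we have on the board. On one side stands a terminal alkyne. C2 carries a hydrogen, and C8 carries a quaternary carbon. That quaternary carbon holds two methyl groups and a phenyl ring, and the ring has a chlorine meta to the point of attachment. On the other side stands a boron atom, B6, with one methyl group and two chlorines, one of which we label Cl7.

We write the step out in full: `CC(C)(c1cccc(Cl)c1)[C:8]#[CH:2].C[B:6](Cl)[Cl:7]>>CC(C)(c1cccc(Cl)c1)/[C:8](=[CH:2]/[B:6](C)Cl)[Cl:7]`. The step drawn here, read from left to right, is a haloboration of an alkyne, boron and the halogen adding to one side over four centres.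

Reading the two sides, we count two bonds that form, C2-B6 and C8-Cl7, and one that breaks, B6-Cl7. C2-C8 is drawn triple on the left and double on the right. So Cl7 leaves boron and ends up on C8, the carbon with the quaternary neighbour, while B6 ends up on C2, the carbon with the hydrogen. The methyl group and the other chlorine stay on B6.

The saddle point and the minima on both sides are optimised at B3LYP-D3(BJ)/def2-SVP. Each of the other levels on our board is a single-point energy on those geometries. How high is the saddle point above the separated molecules? And how far does that number differ from one level to another? Unless something else is named, barriers are counted from the separated molecules and given in electronic energy, in the gas phase, at B3LYP-D3(BJ)/def2-SVP.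

We take the shifts now and the barriers themselves after them. The next name on our list differs from the geometry's own level in the basis set alone. With B3LYP-D3(BJ)/def2-SVP as the reference, B3LYP-D3(BJ)/def2-TZVP//B3LYP-D3(BJ)/def2-SVP gives a barrier, counted from the separated molecules, that is 3.7 kcal/mol higher, in electronic energy in the gas phase. The remaining level differs in both its functional and its basis set. With B3LYP-D3(BJ)/def2-SVP as the reference, ωB97X-D/6-311+G(d,p)//B3LYP-D3(BJ)/def2-SVP gives a barrier, counted from the separated molecules, that is 4.7 kcal/mol higher, in electronic energy in the gas phase.

Now the barriers themselves, in the same order of levels. On the geometries optimised at B3LYP-D3(BJ)/def2-SVP, the saddle point's and those of the minima on both sides, the barrier in electronic energy above the separated molecules in the gas phase comes to 7.9 kcal/mol at B3LYP-D3(BJ)/def2-SVP, 11.6 kcal/mol at B3LYP-D3(BJ)/def2-TZVP and 12.6 kcal/mol at ωB97X-D/6-311+G(d,p).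

Next we turn to the two sides of the equation, in that order of levels again. The calculation arrives at a reaction energy that comes to -21.9 kcal/mol between the separate, relaxed molecules of the two sides, in electronic energy at B3LYP-D3(BJ)/def2-SVP in the gas phase. Beneath it on the board we write a reaction energy that comes to -18.0 kcal/mol between the separate, relaxed molecules of the two sides, in electronic energy at B3LYP-D3(BJ)/def2-TZVP//B3LYP-D3(BJ)/def2-SVP in the gas phase. The remaining entry is a reaction energy that comes to -18.4 kcal/mol between the separate, relaxed molecules of the two sides, in electronic energy at ωB97X-D/6-311+G(d,p)//B3LYP-D3(BJ)/def2-SVP in the gas phase.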